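The bond to be made and the two carbon-carbon bonds to be reduced in order carry their atom labels in the reaction as drawn: `[OH+]=C([C:8](F)=[CH2:1])/[CH:3]=[CH:5]/C(F)(F)F>>OC1=[CH:3][C@@H:5](C(F)(F)F)[CH2:1][C+:8]1F`. The step drawn here, read from left to right, is a Nazarov cyclisation. The reactant is an open-chain cation. At its centre stands an unlabelled carbon, doubly bonded to an oxygen that carries one hydrogen and the formal positive charge. Two arms leave this central carbon. In one arm, C8 bears a fluorine atom and is doubly bonded to C1, a methylene end with two hydrogens. In the other arm, C3 bears one hydrogen and is doubly bonded to C5, and C5 bears one hydrogen and the trifluoromethyl group; this double bond is drawn with the E configuration. A chain of five carbons runs from C1 through C8, the central carbon and C3 to C5, and its two terminal atoms are the ones that join. C1-C5 forms as the new bond, C1-C8 drops to a single bond, and C3-C5 drops to a single bond. The product contains a five-membered carbon ring closed by C1-C5. In that ring C1 is a methylene carbon, C5 is a stereocentre holding its hydrogen and the trifluoromethyl group, and C8 holds the fluorine atom and the formal positive charge. The former central carbon bears a hydroxyl group and a double bond to C3, which keeps its one hydrogen. Gas phase, electronic energies, barriers from the reactant at its lowest located minimum; the geometries come from B3LYP-D3(BJ)/def2-SVP. Between B3LYP-D3(BJ)/def2-SVP and ωB97M-V/def2-TZVP this step's barrier moves by -0.5 kcal/mol: from 22.0 kcal/mol to 21.5 kcal/mol. Eight of ten of the 130 steps of its class computed alike show a move between -3.5 kcal/mol and +0.6 kcal/mol, with a median of -1.2 kcal/mol: this step lies inside that span. In eight of ten or more of these steps the class's median, added to the barrier at B3LYP-D3(BJ)/def2-SVP, gave the barrier at ωB97M-V/def2-TZVP to within 2.3 kcal/mol: on a next step of the class computed alike allow for that much. This step's own sum, 20.8 kcal/mol, misses its barrier at ωB97M-V/def2-TZVP by 0.7 kcal/mol: within the allowance; taken as it is, the barrier at B3LYP-D3(BJ)/def2-SVP misses that at ωB97M-V/def2-TZVP by 0.5 kcal/mol; this step is one of the 130 steps counted.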